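Question: how does the computed barrier for loss of dihydrogen from `C/C=C(/C)CC` differ among four levels of theory applied to one set of optimised structures?

Answer. Read the reactant with its labels, `C/[C:3](=[CH:4]/[CH3:9])[CH2:7]C`. The double bond lies between C3 and C4. C3 carries a methyl group and the methylene carbon C7, which in turn holds a methyl group and the hydrogen H7. C4 carries one hydrogen and the methyl carbon C9, and H9 is one of the hydrogens on C9. The two hydrogens that leave thus sit on the two carbons next to the double bond, one on each side of it.

The products are `C/[C:3]([CH:4]=[CH2:9])=[CH:7]/C` and `[H][H]`. C9-H9 breaks and C7-H7 breaks, while H7-H9 forms as the one new bond. In the carbon chain, C4-C9 rises to a double bond, C4-C3 drops to a single bond, and C3-C7 rises to a double bond. At the saddle point the reacting atoms H7, C7, C3, C4, C9 and H9 form a ring of six atoms.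

The saddle point and the minima on both sides were optimised at B3LYP-D3(BJ)/def2-SVP; each other level enters as a single point on those structures. How high is the barrier, and what does each change of level do to it? As a convention, energies are given in electronic energy at B3LYP-D3(BJ)/def2-SVP in the gas phase, unless something else is named, and a barrier is counted from the minimum at the reactant end of the path.

The shifts come ahead of the barriers, beginning with the level of the same basis set. In electronic energy in the gas phase, the change from B3LYP-D3(BJ)/def2-SVP to B3LYP/def2-SVP//B3LYP-D3(BJ)/def2-SVP raises the barrier, counted from the minimum at the reactant end of the path, by 2.8 kcal/mol. Next in the order of names, in electronic energy in the gas phase, the change from B3LYP-D3(BJ)/def2-SVP to M06-2X/def2-TZVP//B3LYP-D3(BJ)/def2-SVP raises the barrier, counted from the minimum at the reactant end of the path, by 5.7 kcal/mol. For the remaining level, in electronic energy in the gas phase, the change from B3LYP-D3(BJ)/def2-SVP to ωB97M-V/def2-TZVP//B3LYP-D3(BJ)/def2-SVP raises the barrier, counted from the minimum at the reactant end of the path, by 6.1 kcal/mol.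

Now the barriers themselves, in the same order: keeping the structures of the saddle point and of the minima on both sides as B3LYP-D3(BJ)/def2-SVP gave them, the barrier in electronic energy above the minimum at the reactant end of the path in the gas phase is 66.2 kcal/mol at B3LYP-D3(BJ)/def2-SVP, 69.0 kcal/mol at B3LYP/def2-SVP, 71.9 kcal/mol at M06-2X/def2-TZVP and 72.3 kcal/mol at ωB97M-V/def2-TZVP.

What does the step cost between its two end points? At the geometry's own level the calculation finds a 36.3 kcal/mol reaction energy in electronic energy between the minima at the two ends of the path at B3LYP-D3(BJ)/def2-SVP in the gas phase. The single point beside it yields a 36.6 kcal/mol reaction energy in electronic energy between the minima at the two ends of the path at B3LYP/def2-SVP//B3LYP-D3(BJ)/def2-SVP in the gas phase. Then comes a 35.2 kcal/mol reaction energy in electronic energy between the minima at the two ends of the path at M06-2X/def2-TZVP//B3LYP-D3(BJ)/def2-SVP in the gas phase. The series closes with a 36.4 kcal/mol reaction energy in electronic energy between the minima at the two ends of the path at ωB97M-V/def2-TZVP//B3LYP-D3(BJ)/def2-SVP in the gas phase.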